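In `C/[CH:8]=[S+:9]/[O-:2].C[C:3]#[C:5]Br>>C[C@H:8]1[S:9][O:2][C:5](Br)=[C:3]1C` the bonds to make are C8-C3 and O2-C5. As drawn, from left to right, this step is a 1,3-dipolar cycloaddition of a sulfine (a thiocarbonyl oxide) to an alkyne.

Take the molecules one at a time. The sulfine, `C/[CH:8]=[S+:9]/[O-:2]`, is a three-atom chain: O2, S9, C8. C8 carries a methyl group and one hydrogen, and its double bond goes to S9. S9 has a formal positive charge and O2 a formal negative charge, and S9 carries no substituent beyond those two neighbours. As drawn, the methyl group on C8 and O2 lie on opposite sides of C8-S9. The alkyne, `C[C:3]#[C:5]Br`, is a two-carbon unit, C3 and C5, joined by a triple bond. C3 carries a methyl group and C5 a bromine, so its two ends differ. Note the pairing in the drawing: C8 goes to the methyl-bearing C3, and O2 goes to the bromine-bearing C5. The two ends of the chain get the new bonds, and S9 in the middle gets none. No bond breaks outright. C8-S9 drops to a single bond, and C3-C5 goes from triple to double. At the saddle point the reacting atoms form a ring of five atoms.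

The product, `C[C:3]1=[C:5](Br)[O:2][S:9][C@@H:8]1C`, is neutral, with the formal charges on S9 and O2 gone. New in it is a five-membered ring closed by C8-C3 and O2-C5, with its one double bond between C3 and C5. C5 now bears O2 next to its bromine, and C8 is a stereocentre with the configuration as drawn.

The geometries come from B3LYP-D3(BJ)/def2-SVP; the barriers, electronic energies in the gas phase, count from the separated molecules. At B3LYP-D3(BJ)/def2-SVP this step's barrier is 14.2 kcal/mol, at B3LYP-D3(BJ)/def2-TZVP 20.9 kcal/mol: a move by +6.7 kcal/mol. That move has a median of +8.2 kcal/mol in its class (511 steps computed alike) and runs from +6.9 kcal/mol to +9.8 kcal/mol in eight of ten: this step lies under the lower end of that span. Add the class's median to a barrier at B3LYP-D3(BJ)/def2-SVP: in eight of ten or more of these steps the sum lay within 1.6 kcal/mol of the barrier at B3LYP-D3(BJ)/def2-TZVP; on a next step of the class allow for as much. Tried on this step: 22.4 kcal/mol expected, 20.9 kcal/mol found at B3LYP-D3(BJ)/def2-TZVP: off by 1.5 kcal/mol, inside the allowance.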